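What does the transition state of this step look like, and what does it cost: `c1coc(-c2c[cH:4][cH:8][cH:3][c:5]2[O:7][CH2:9][CH:2]=[CH2:11])c1>>C1=C(c2ccco2)[C:5](=[O:7])[C@H:3]([CH2:11][CH:2]=[CH2:9])[CH:8]=[CH:4]1`?

The forecaster pictured six atoms, O7, C9, C2, C11, C3 and C5, in a cyclic array at the transition state. As drawn, from left to right, this step is a Claisen-type [3,3]-sigmatropic rearrangement of an allyl vinyl or allyl aryl ether, sulfide or amine. Let us read the structures slowly before going on. In the reactant, O7 joins the benzene ring at C5 to the allyl chain, which runs from C9 through C2 to the terminal carbon C11. C3 is the ring carbon next to C5 that carries a hydrogen, and the furan ring sits on the other carbon next to C5. In the product, C3 carries the allyl chain through C11, and C5 is a carbonyl carbon bearing O7. Reading the two drawings side by side, C3-C11 forms, O7-C9 breaks, C5-O7 rises to a double bond, C9-C2 rises to a double bond and C2-C11 drops to a single bond.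

Now back to the reasoning from these structures. The forecaster reasoned that the boat form of the array should bring eclipsing and some repulsion between the allyl fragment and the ring fragment. It reasoned that the ring would sacrifice its aromatic stabilization at the transition state. The forecaster expected the barrier to carry both costs. The forecaster assumed that the furyl group would act mostly as a spectator. The forecaster judged the allyl fragment free of donor and acceptor groups and expected fairly concerted bond making and breaking. It argued that the oxygen should readily stabilize developing negative character and that the ring carbon should resist pyramidalization. It concluded that the breaking O7-C9 bond should be somewhat more advanced than the forming C3-C11 bond, and that the forming bond should be noticeably longer. The forecaster expected a central transition state, roughly midway along the coordinate.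

Now to the calculation, starting with the cost. For the energies, unless something else is named, barriers are counted from the reactant at its lowest located minimum and given in electronic energy, in the gas phase, at ωB97M-V/def2-TZVP//B3LYP-D3(BJ)/def2-SVP. The transition state computed for this step is a boat. The climb comes out as a 42.3 kcal/mol barrier at ωB97M-V/def2-TZVP//B3LYP-D3(BJ)/def2-SVP in the gas phase, in electronic energy, above the reactant at its lowest located minimum. The blind forecast of 37.0 kcal/mol for the barrier in electronic energy above the reactant at its lowest located minimum at ωB97M-V/def2-TZVP//B3LYP-D3(BJ)/def2-SVP in the gas phase was 5.3 kcal/mol too low. The finished step comes with a reaction energy of 7.7 kcal/mol at ωB97M-V/def2-TZVP//B3LYP-D3(BJ)/def2-SVP in the gas phase, in electronic energy, between the reactant and the product, each at its lowest located minimum.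

Next, the two bonds that the drawing names. The breaking bond begins as O7-C9 measuring 1.42 Å at the reactant end of the path. The saddle point shows O7-C9 measuring 2.27 Å at the transition state. The forecast of 2.04 Å for O7-C9 was 0.23 Å too short. The forming bond ends up as C3-C11 measuring 1.57 Å at the product end of the path. The saddle point has C3-C11 measuring 2.33 Å at the transition state. The forecast of 2.27 Å for C3-C11 was 0.06 Å too short, which counts as a hit.

Last comes the question of where on the path the saddle point lies. As a scale for the bonds, by bond order is meant the Wiberg bond order in the IAO basis, by charge the IAO charge, at B3LYP-D3(BJ)/def2-SVP. Around the six-atom array the calculation has C5-O7 with a bond order of 1.49 at the transition state and C3-C5 with a bond order of 1.18. The allyl chain shows C9-C2 with a bond order of 1.54 and C2-C11 with a bond order of 1.44. The optimised structure has a synchronicity of 0.60 at the transition state. O7-C9 has covered 77% of the way to its product bond order at the transition state, and C3-C11 has covered 33% of the way to its product bond order. The two forming and breaking bonds have made 55% of their change in bond order on average. The blind forecast that the transition state would be central holds: the saddle point is central.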